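`CC(=O)[C:2]#[N+:1][N-:8]C.C[CH:3]=[O:9]`

Two bonds have to be made in this step, C2-O9 and N8-C3, and both run between the two partners: `CC(=O)[C:2]#[N+:1][N-:8]C.C[CH:3]=[O:9]>>CC(=O)[C:2]1=[N:1][N:8](C)[C@@H:3](C)[O:9]1`. Nothing is drawn as breaking outright. What gives way is multiple bonding: C2-N1 goes from a triple bond to a double bond, and O9-C3 drops to a single bond.

As drawn, from left to right, this step is a 1,3-dipolar cycloaddition of a nitrile imine to a carbonyl group.

Look at what each partner brings. In the left-hand partner, `C[N-:8][N+:1]#[C:2]C(C)=O`, a chain of three atoms runs C2, N1, N8. C2 carries the acetyl group, N1 has a formal plus charge, and N8 has a formal minus charge and a methyl group. The right-hand partner, `C[CH:3]=[O:9]`, is acetaldehyde: C3 carries a methyl group and a hydrogen and is double-bonded to O9. So the two ends of the chain each pick up one end of the carbonyl group: C2 takes O9, and N8 takes C3.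

The drawn product, `CC(=O)[C:2]1=[N:1][N:8](C)[C@@H:3](C)[O:9]1`, is a five-membered ring with no formal charges. Walking round it from C2, one passes N1, N8, C3 and O9 and comes back to C2. C2 keeps the acetyl group, N8 keeps its methyl group, and C3 is now a stereocentre holding a methyl group, a hydrogen, N8 and O9.

For anyone planning this reaction, the open matters are how the path runs and what it costs. First, the ground rules for the numbers. Barriers are counted from the complex of the two partners; unless something else is named they are given in electronic energy, in the gas phase, at B3LYP-D3(BJ)/def2-SVP. The charges are IAO charges and the bond orders are of Wiberg's kind, in the IAO basis.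

Where on the path does the transition state lie? The transition state comes at 43% of the stretch of the path in which the bonds change. How far has the bond making come at that point, taken over both new bonds? The two forming bonds have made 26% of their change in bond order at the transition state, on average: by that measure (under 40% early, over 60% late) it is early; where it lies on the way, in per cent of the stretch, is another measure. How high is the climb to the transition state? The calculation gives a barrier of 9.3 kcal/mol in electronic energy above the complex of the two partners at B3LYP-D3(BJ)/def2-SVP in the gas phase. Beside it stands a barrier of 11.6 kcal/mol in electronic energy above the complex of the two partners at ωB97M-V/def2-TZVP//B3LYP-D3(BJ)/def2-SVP in the gas phase. The path has a single stage.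

Now look at the pairs that have to join, C2 with O9 and N8 with C3: at 43% of the stretch of the path in which the bonds change the electronic energy at B3LYP-D3(BJ)/def2-SVP in the gas phase is 9.3 kcal/mol above the complex of the two partners, with C2-O9 at 2.11 Å (bond order 0.22), N8-C3 at 2.16 Å (0.29). Then look at the same two pairs, C2-O9 and N8-C3, once more: at 74% of that stretch the energy is -4.3 kcal/mol, with C2-O9 at 1.72 Å (bond order 0.67), N8-C3 at 1.86 Å (0.66).

The point at 74% of that stretch is not the path's end: its energy stands 36.7 kcal/mol above the minimum at the product end of the path. The calculation gives a -41.0 kcal/mol reaction energy in electronic energy between the minima at the two ends of the path at B3LYP-D3(BJ)/def2-SVP in the gas phase.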